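In `N#CC[C:8]#[N+:7][CH-:10][C:5]1=[C:6]([CH3:4])CCC1>>N#CC/[CH:8]=[N:7]/[CH:10]=[C:5]1/CCC[C:6]1=[CH2:4]`, the bond to be made is H4-C8 and the bond to be broken is H4-C4.

As drawn, from left to right, this step is a [1,6] shift of hydrogen from a methyl group, cis to the dipole on the far carbon of the vinyl group, to the nitrile carbon of a C-vinyl nitrile ylide, giving a 2-azatriene.

What stands on the left? The molecule is `[CH3:4][C:6]1=[C:5]([CH-:10][N+:7]#[C:8]CC#N)CCC1`, a nitrile ylide with a formal positive charge on N7 and a formal negative charge on C10. Its nitrile carbon, C8, is drawn with a triple bond to N7 and carries a cyanomethyl group. The vinyl group consists of C5 and C6, both members of a five-membered carbon ring. C6 is the far carbon, and the methyl carbon C4 hangs on it.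

What stands on the right? The molecule is `[CH2:4]=[C:6]1CCC/[C:5]1=[CH:10]/[N:7]=[CH:8]/CC#N`, an azatriene with no formal charges. C8 carries the former H4 beside its cyanomethyl group, and its link to N7 is drawn as a double bond. C4 has become a methylene end.

How far apart are the two ends of the shift? The path from C4 runs through C6, C5, C10 and N7 to C8, a chain of six atoms with C4 and C8 at its ends.

Which carbon-carbon bonds change as drawn? C4-C6 rises to a double bond, C6-C5 drops to a single bond, and C5-C10 rises to a double bond. The two double bonds of the product that start from C5 and C6 both point out of the ring, one to C10 and one to C4.

The level is B3LYP-D3(BJ)/def2-SVP in the gas phase, for geometries and harmonic frequencies too; a reaction energy here is the product side's energy less the reactant side's, taken between the reactant and the product, each at its lowest located minimum; the class is one in which one molecule becomes another; free energies are for ideal gases at 298.15 K, each species at 1 atm; the entropy term of a correction is minus that temperature times the change of entropy, so a loss of entropy gives it a plus sign.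

In electronic energy the reaction energy is -18.6 kcal/mol, in free energy -17.2 kcal/mol: this step's correction comes to +1.4 kcal/mol.

By itself the entropy term is +1.1 kcal/mol: no molecule is gained or lost, so almost none of the free motion becomes vibration, or vibration free motion; zero-point energy and thermal enthalpy make up the other +0.3 kcal/mol of the correction.

Leaving the class aside and counting all 17,607 computed steps in which one molecule becomes another, none larger than 26 non-hydrogen atoms, the corrections centre on a median of +0.1 kcal/mol, with four in five between -1.6 kcal/mol and +3.1 kcal/mol; where no class is known, the rule by the count of molecules adds nothing to the electronic reaction energy; keep a margin of 3.0 kcal/mol.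

Counting this class alone, 166 steps give a median correction of +2.2 kcal/mol, four in five between +1.3 kcal/mol and +3.2 kcal/mol; this step's own correction lies inside that range.

The class's rule gives a further step's reaction energy in free energy as its electronic reaction energy plus 2.2 kcal/mol, and its margin is 1.0 kcal/mol, the greatest distance from the median inside that range; at least four in five of the counted steps lie within it; it is the correction's spread that the margin measures: how accurate the reaction energy is at this level is another matter.

On this step the rule by the count of molecules adds nothing: -18.6 kcal/mol against -17.2 kcal/mol computed, 1.4 kcal/mol apart, inside the count's margin of 3.0 kcal/mol.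

With the class known, -18.6 kcal/mol plus 2.2 kcal/mol comes to -16.4 kcal/mol, which leaves 0.8 kcal/mol to the computed -17.2 kcal/mol, inside the class's margin of 1.0 kcal/mol; on this step the class's rule is the closer of the two.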